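Which bonds have to be made and broken between the labelled atoms? Read them off the reaction as drawn: `Cc1cccc(-[n:7]2[n:3][c:9](C)[o:4][c:2]2=O)c1>>Cc1cccc([N-:7][N+:3]#[C:9]C)c1.O=[C:2]=[O:4]`. The step drawn here, read from left to right, is a loss of carbon dioxide from a 1,3,4-oxadiazol-2(3H)-one to a nitrile imine.

Start with the reactant, and you will see what has to go. It holds a ring of five atoms: walk round it and you meet N7, N3, C9, O4 and C2, and then N7 again. What sits on those atoms? N7 carries an aryl group, a benzene ring with a methyl group meta to the carbon bonded to N7. N3 carries nothing beyond its two ring neighbours, and a double bond joins it to C9. C9 carries a methyl group, and O4 links C9 to C2. C2 is a carbonyl carbon: its exocyclic oxygen, which has no label, is double-bonded to it, and its other two bonds go to O4 and N7.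

Now, what must break? Two bonds: C9-O4 and N7-C2. Cut both and the ring is gone, and its five atoms part into two molecules. Does any bond form between atoms that were apart? None does.

What is new on the right? C2 and O4 leave as carbon dioxide: C2-O4 rises to a double bond, and C2 now bears two double bonds to oxygen and nothing else. The other molecule is an open chain. C9-N3 rises to a triple bond, C9 keeps its methyl group, N3 bears a formal positive charge, and N7 bears the aryl group and a formal negative charge.

Counted from the reactant at its lowest located minimum: electronic energies, gas phase, geometries from B3LYP-D3(BJ)/def2-SVP throughout. From B3LYP-D3(BJ)/def2-SVP to ωB97M-V/def2-TZVP this step's barrier goes from 54.3 kcal/mol to 59.9 kcal/mol: by +5.6 kcal/mol. The class's own record, 35 steps computed alike: a median move of +5.6 kcal/mol, eight of ten from +5.1 kcal/mol to +6.7 kcal/mol: this step lies inside that span. What to allow for on a next step of this class computed alike: 1.1 kcal/mol around the barrier at B3LYP-D3(BJ)/def2-SVP with the class's median added, as in eight of ten or more of these steps. Held against this step: the sum, 59.9 kcal/mol, lies 0.0 kcal/mol from the barrier at ωB97M-V/def2-TZVP, 59.9 kcal/mol: inside the allowance.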